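Look at the ring of `Oc1cc[cH:6][nH:4]1` with me. It has five members: a nitrogen, N4, which carries a hydrogen, and four carbons. One neighbour of N4 bears the hydroxyl group. The other neighbour is C6, and C6 holds the hydrogen H6. With labels the molecule is `Oc1cc[cH:6][nH:4]1`.

What happens in the step? Written out whole it is `Oc1cc[cH:6][nH:4]1>>OC1=CC=[C-:6][NH2+:4]1`. H6 leaves its carbon and settles on the atom next door: C6-H6 breaks and N4-H6 forms. Read the formal charges off the product `OC1=CC=[C-:6][NH2+:4]1`. N4 now carries two hydrogens and a positive charge, while C6 has no hydrogen and a negative charge. The hydroxyl group stays where it was.

What does the saddle point look like? The reacting atoms N4, C6 and H6 form a ring of three atoms there, with the hydrogen between its old partner and its new one. The saddle point and the minima on both sides of it were optimised at B3LYP-D3(BJ)/def2-SVP, and every other level you meet below is a single point on those geometries.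

Now the questions you need to carry along. How high is the barrier for this shift of H6? And how far does the answer differ when the level is changed?

You need a convention for the energies: unless something else is named, an energy here is an electronic energy at B3LYP-D3(BJ)/def2-SVP in the gas phase, and a barrier is counted from the minimum at the reactant end of the path.

Take the shifts to begin with, going through the levels by name. For the dispersion term, at B3LYP-D3(BJ)/def2-SVP, in electronic energy, the D3(BJ) dispersion term moves the barrier, counted from the minimum at the reactant end of the path, by 0.3 kcal/mol, which counts as about the same. Next the other level: set against B3LYP-D3(BJ)/def2-SVP, ωB97M-V/def2-TZVP//B3LYP-D3(BJ)/def2-SVP lowers the barrier, counted from the minimum at the reactant end of the path, by 2.9 kcal/mol, both in electronic energy in the gas phase.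

And the barriers themselves? In the calculation, the barrier in electronic energy above the minimum at the reactant end of the path in the gas phase, always with the saddle point and the minima on both sides as optimised at B3LYP-D3(BJ)/def2-SVP, comes to 92.7 kcal/mol at B3LYP-D3(BJ)/def2-SVP, 93.1 kcal/mol at B3LYP/def2-SVP and 89.9 kcal/mol at ωB97M-V/def2-TZVP.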